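Question: how high is the barrier for the step that joins `C/N=[N+](/C)[O-]` and `C=CC` into `C[C@H]1CON(C)N1C`, and how far does that number differ from level to level when the optimised structures stay as they are?

Start with the drawn structures, labelled as in `C/[N:3]=[N+:4](/C)[O-:1].C[CH:9]=[CH2:5]>>C[N:3]1[N:4](C)[O:1][CH2:5][C@@H:9]1C`. N3 carries a methyl group and is doubly bonded to N4. N4 carries the other methyl group and O1, and it bears the formal positive charge, while O1 bears the formal negative charge. In the alkene, C9 carries a methyl group and C5 is the methylene end.

Two bonds form in this step: N3-C9 and O1-C5. N3-N4 drops to a single bond, and C9-C5 drops to a single bond. As drawn, the product is a ring of five atoms that holds both nitrogens, the oxygen and both alkene carbons, with a methyl group on each of N3, N4 and C9.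

The transition state is exo, and at the saddle point the reacting atoms form a ring of five atoms. The saddle point and the minima on both sides were optimised at B3LYP-D3(BJ)/def2-SVP. Every other level here is a single point on those structures.

Two questions are open: what does each level give for the climb to this saddle point, and what does it give for the energy between the two sides? An energy now needs a convention: the level is B3LYP-D3(BJ)/def2-SVP in the gas phase and the energies are given in electronic energy, unless something else is named; a barrier is counted from the separated molecules.

For the level of the structures, the calculation arrives at a barrier of 25.3 kcal/mol in electronic energy above the separated molecules at B3LYP-D3(BJ)/def2-SVP in the gas phase. The two sides of the step differ by a reaction energy in electronic energy between the separate, relaxed molecules of the two sides at B3LYP-D3(BJ)/def2-SVP in the gas phase that comes to -12.7 kcal/mol.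

What does the dispersion term do to this barrier? At B3LYP-D3(BJ)/def2-SVP, in electronic energy, the D3(BJ) dispersion term lowers the barrier, counted from the separated molecules, by 7.7 kcal/mol.

Now the other levels, one after another, starting with the two that share a functional name. The next single point yields a barrier of 33.0 kcal/mol in electronic energy above the separated molecules at B3LYP/def2-SVP//B3LYP-D3(BJ)/def2-SVP in the gas phase. For the two sides, the same level has a reaction energy in electronic energy between the separate, relaxed molecules of the two sides at B3LYP/def2-SVP//B3LYP-D3(BJ)/def2-SVP in the gas phase that comes to -6.2 kcal/mol.

Then the basis set changes. This single point yields a barrier of 31.9 kcal/mol in electronic energy above the separated molecules at B3LYP/6-31G(d)//B3LYP-D3(BJ)/def2-SVP in the gas phase. Its energy between the two sides is a reaction energy in electronic energy between the separate, relaxed molecules of the two sides at B3LYP/6-31G(d)//B3LYP-D3(BJ)/def2-SVP in the gas phase that comes to -7.6 kcal/mol. How far does this stand from the level of the structures? Set against B3LYP-D3(BJ)/def2-SVP, B3LYP/6-31G(d)//B3LYP-D3(BJ)/def2-SVP raises the barrier, counted from the separated molecules, by 6.6 kcal/mol, both in electronic energy in the gas phase.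

Another functional comes next, with a new basis set. Here the calculation has a barrier of 28.3 kcal/mol in electronic energy above the separated molecules at PBE0-D3(BJ)/def2-TZVP//B3LYP-D3(BJ)/def2-SVP in the gas phase. The two sides come out with a reaction energy in electronic energy between the separate, relaxed molecules of the two sides at PBE0-D3(BJ)/def2-TZVP//B3LYP-D3(BJ)/def2-SVP in the gas phase that comes to -14.2 kcal/mol. What is the shift? Set against B3LYP-D3(BJ)/def2-SVP, PBE0-D3(BJ)/def2-TZVP//B3LYP-D3(BJ)/def2-SVP raises the barrier, counted from the separated molecules, by 2.9 kcal/mol, both in electronic energy in the gas phase.

One functional remains, on that same basis set. The last single point yields a barrier of 30.6 kcal/mol in electronic energy above the separated molecules at ωB97M-V/def2-TZVP//B3LYP-D3(BJ)/def2-SVP in the gas phase. For the two sides, it has a reaction energy in electronic energy between the separate, relaxed molecules of the two sides at ωB97M-V/def2-TZVP//B3LYP-D3(BJ)/def2-SVP in the gas phase that comes to -15.8 kcal/mol. And the shift here? Set against B3LYP-D3(BJ)/def2-SVP, ωB97M-V/def2-TZVP//B3LYP-D3(BJ)/def2-SVP raises the barrier, counted from the separated molecules, by 5.3 kcal/mol, both in electronic energy in the gas phase.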